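`CCO/C(O)=[C:7]1\C(C)=NC(=C([C@H]1[c:2]1[c:6]([n:3]oc1C)-[c:8]1[c:4](OC)ccc[cH:5]1)C(=O)OCC)C`
`[c:13]1([cH:15]c(NC(Nc2ccc(cc2)F)=O)cc[c:9]1[O:11]C)-[c:17]1[c:12](cn[n:16]1[CH:14](C)C)Br`

A methoxy group sits beside the turning bond on a benzene ring in each of these two, and what differs is the partner ring: an isoxazole at C6-C8 in case A, `CCO/C(O)=[C:7]1\C(C)=NC(=C([C@H]1[c:2]1[c:6]([n:3]oc1C)-[c:8]1[c:4](OC)ccc[cH:5]1)C(=O)OCC)C`, and a pyrazole at C13-C17 in case B, `[c:13]1([cH:15]c(NC(Nc2ccc(cc2)F)=O)cc[c:9]1[O:11]C)-[c:17]1[c:12](cn[n:16]1[CH:14](C)C)Br`. The origin of structures and energies is the neural network potential OrbMol v2. Around C6-C8 of case A, C4 bears a methoxy group, C5 bears a hydrogen, C2 bears a branched alkyl carbon and N3 is bare. The step, each time, is a biaryl-type turn through the plane. At the transition state C2 of case A faces C5 and N3 faces C4. The angle between the two ring planes of case A reads 4° at the saddle point, against about 85° in the first minimum and about 85° in the second minimum. The isoxazole hangs from a second ring at C2, and C7 lies on that ring, next to the carbon attached to C2. Where C2 of case A passes C5, the nearest approach is C7···H5 at 2.35 Å. Turning to the other drawing, a urea chain ending in a fluorophenyl ring leaves the benzene ring, whereas the benzene ring of the first drawing carries no such chain. Around C13-C17 of case B, C12 bears a bromine, N16 bears a branched alkyl carbon, C9 bears a methoxy group and C15 bears a hydrogen. At the saddle point C9 of case B faces N16 and C15 faces C12. At the transition state the twist about C13-C17 of case B comes to 1°; it is about 60° in the first minimum and about 60° in the second minimum. The methoxy oxygen O11 sits on C9, and H14 sits on C14, the isopropyl carbon attached to N16. At the transition state, where C9 of case B meets N16, O11···H14 is down to 1.97 Å. A turn about N16-C14 of case B comes with the motion. In each molecule the start and the end carry the same drawing. The measure is gas-phase electronic energy, from the starting form. The turn in the first drawing takes a barrier of 11.1 kcal/mol for case A, and the second drawing passes through a saddle point 20.0 kcal/mol above the start for case B. One starting conformer of each molecule was followed. End minus start of case A is 0.0 kcal/mol, too little to call one the lower. The potential aims to copy ωB97M-V/def2-TZVPD. The end minus the start of case B is 0.2 kcal/mol, too little to call one the lower. A single way over the top was computed in each molecule, and others may exist. Now set the two side by side. Case A passes over a barrier 8.9 kcal/mol lower than that of case B. The partner rings differ, and the parts away from the turning bond differ too: a dihydropyridine ring with its ethyl ester and ester enol groups in one, a urea chain in the other. These are different molecules, so a gap in barrier need not come from the axis alone.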